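In the reaction as drawn, `C[N+:7](=[CH2:8])[N-:4]C(=O)c1ccccc1.FC(F)(F)[C:3]#[CH:6]>>C[N:7]1[CH2:8][CH:6]=[C:3](C(F)(F)F)[N:4]1C(=O)c1ccccc1`, a methyl group stands on N7 and a benzoyl group on N4, so the carbonyl carbon of that group is the immediate neighbour of the reacting nitrogen N4. The other reacting end, C8, is a methylene carbon with two hydrogens, joined to N7 by a double bond. The two nitrogens are bonded to each other, and the chain C8, N7, N4 carries a formal positive charge on N7 and a formal negative charge on N4. The second molecule is a small neutral alkyne. Its carbons C3 and C6 share a triple bond; C3 carries a trifluoromethyl group and C6 carries a hydrogen. The methylene carbon attacks the hydrogen-bearing alkyne carbon, and the new bond C8-C6 forms. At the other end of the chain, the negatively charged nitrogen joins the carbon that bears the trifluoromethyl group, and the new bond N4-C3 forms. In the same step C8-N7 drops to a single bond, C6-C3 becomes a double bond, and both formal charges vanish. The product has a new five-membered ring made of N7, C8, C6, C3 and N4, in which C8 is a saturated ring carbon and N4 a neutral nitrogen with three bonds. The numbers of 42 reactions of our own computing, each, as drawn, a 1,3-dipolar cycloaddition of an azomethine imine to an alkyne, stand together on a card (a summary in numbers, counted over reactions of one class) of this reaction's class; all of them pair an azomethine imine with a terminal alkyne; of each the card counts the path that bonds the substituted carbon of the alkyne to the nitrogen end of the dipole. Energies are electronic energies at ωB97M-V/def2-TZVP//B3LYP-D3(BJ)/def2-SVP in the gas phase; a barrier counts from the separated molecules. On the card the middle eight tenths of the barriers run from 4.4 kcal/mol to 13.3 kcal/mol, around a median of 9.9 kcal/mol. The card's test on itself: each member is left out in turn and given the median of the others; the mean absolute error is 2.7 kcal/mol, and 43% of the estimates lie within two kcal/mol. The other members' median gives this reaction 10.0 kcal/mol. The calculation on this reaction itself puts the barrier at 8.3 kcal/mol. Held against the range that eight in ten of the card's barriers fill, this barrier lies inside it. The estimate is 1.7 kcal/mol too high; this miss is smaller than the card's mean error, 2.7 kcal/mol. At the saddle point, for C8-C6 eight of ten of the card's reactions have 2.05 Å to 2.28 Å, the card estimates 2.15 Å, and the calculation gives 2.19 Å; for N4-C3 eight of ten of the card's reactions have 2.39 Å to 2.62 Å, the card estimates 2.50 Å, and the calculation gives 2.45 Å.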